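`CC(C)[C@H:6](N)[C:5](=[O:2])[N:4]1[CH2:1]Cn2c(nc(-c3ccc(F)cc3)c2Nc2ccc(F)cc2)[CH2:3]1`

A six-membered ring holding N4 is fused to a five-membered imidazole ring along a shared carbon-nitrogen edge, and the imidazole also carries a fluorophenyl ring on one carbon and a fluoroanilino group on the next.

The molecule is `CC(C)[C@H:6](N)[C:5](=[O:2])[N:4]1[CH2:1]Cn2c(nc(-c3ccc(F)cc3)c2Nc2ccc(F)cc2)[CH2:3]1`.

The moving part is C5-N4, which joins the carbonyl carbon C5 to the ring nitrogen N4, and C5 also bears C6, a carbon holding an amino group and an isopropyl group. No bond forms or breaks: this is a turn about the bond from carbon to nitrogen of a tertiary amide. N4 has two methylene neighbours in its ring: C1 leads to a further methylene on the imidazole nitrogen, and C3 is bonded to an imidazole carbon. A neural network potential named OrbMol v2 yielded both energies and geometries.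

The forecast had the kind of step, the drawing and a short note on the start before it, and no number. The forecaster took C5-N4 to have partial double-bond character and reasoned that turning it would break the overlap of the nitrogen lone pair with the carbonyl. C3 sat directly on the electron-poor imidazole carbon, which made N4 a slightly weaker donor in the forecaster's view and trimmed the barrier a little. The two methylene neighbours were of similar size, so the two rotamers were expected to lie close in energy, while the branched C6 crowded whichever methylene lay on its side, and relief of that strain on twisting lowered the barrier again. The gas phase offered nothing to favour the polar planar amide, which took the estimate down further. At the saddle N4 was pictured as pyramidal, its lone pair turned away from O2 or towards the amino hydrogens, with a weak contact from the amino group helping slightly. The axis was pictured stretching towards a single bond between carbon and a pyramidal nitrogen.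

The calculation answers this forecast in two parts, energy first and shape second. Values are gas-phase electronic energy, measured from the first minimum. The turn demands a climb of 14.2 kcal/mol to the saddle point. The path was followed from a single starting conformer. For the barrier the forecast stood at 15.5 kcal/mol, 1.3 kcal/mol too high. End minus start is 0.9 kcal/mol, too little to call one the lower.

Shape begins with the two ring methylenes. Before the turn C1 stands on the side of O2, and after the turn C3 does. Before the turn the torsion O2-C5-N4-C1 is about 0°, at the transition state 58°, after the turn about 170°. The torsion O2-C5-N4-C3 is about 175° before the turn, -63° at the transition state and about 0° after the turn.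

The axis carries the second verdict. C5-N4 is 1.37 Å before the turn, 1.45 Å at the saddle point and 1.37 Å after the turn. The guess for the axis at the transition state, 1.44 Å, lay 0.01 Å too short. The sum of the three bond angles at N4 reads about 330° in the transition structure, against 360° before the turn and 359° after the turn. C5-O2 measures 1.20 Å in the transition state, against 1.22 Å before the turn and 1.22 Å after the turn. At the saddle point C5-C6 comes to 1.52 Å; it is 1.53 Å before the turn and 1.54 Å after the turn. OrbMol v2 stands in for ωB97M-V in def2-TZVPD. At the transition state C1 and C3 straddle the carbonyl plane and lean toward O2. Only one of the two paths over the top was computed.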